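Bonds to sort out in `COC(=O)[N:2]=[N+:7]=[N-:5].C[C:1](C)=[CH:6]C1CC1>>COC(=O)[N:2]1[N:7]=[N:5][C@H:6](C2CC2)[C:1]1(C)C`: N2-C1 forms, N5-C6 forms, and no bond breaks outright. N2-N7 drops to a single bond, and C1-C6 drops to a single bond. Reading the labels: N2 carries the methoxycarbonyl group, N5 is the terminal nitrogen of the azide chain, and N7 sits between them. On the alkene, C1 bears the two methyl groups, while C6 bears one hydrogen and the cyclopropyl ring. So N2 ends up on the dimethyl carbon and N5 on the carbon with the cyclopropyl ring, and the product is a five-membered ring of N2, N7, N5, C6 and C1.

The step drawn here, read from left to right, is a 1,3-dipolar cycloaddition of an azide to an alkene.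

The saddle point, where the reacting atoms form a ring of five atoms, and the minima on both sides were optimised at B3LYP-D3(BJ)/def2-SVP. Every other level here is a single point on those geometries. Three things are open for me. How high is the barrier at the geometry's own level? What does B3LYP/def2-SVP give on those structures? And what does ωB97M-V/def2-TZVP give?

Start at home. Unless something else is named, an energy here is an electronic energy at B3LYP-D3(BJ)/def2-SVP in the gas phase and a barrier is counted from the separated molecules. The calculation gives a 12.7 kcal/mol barrier at B3LYP-D3(BJ)/def2-SVP in the gas phase, in electronic energy, above the separated molecules. For the step as a whole, from the two starting molecules to the ring, there is a -30.5 kcal/mol reaction energy at B3LYP-D3(BJ)/def2-SVP in the gas phase, in electronic energy, between the separate, relaxed molecules of the two sides.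

Next up is the level that keeps the basis set of the optimisation. Here the saddle point stands at a 21.3 kcal/mol barrier at B3LYP/def2-SVP//B3LYP-D3(BJ)/def2-SVP in the gas phase, in electronic energy, above the separated molecules. The whole step carries a -20.8 kcal/mol reaction energy at B3LYP/def2-SVP//B3LYP-D3(BJ)/def2-SVP in the gas phase, in electronic energy, between the separate, relaxed molecules of the two sides. Now the shift for this level. Set against B3LYP-D3(BJ)/def2-SVP, B3LYP/def2-SVP//B3LYP-D3(BJ)/def2-SVP raises the barrier, counted from the separated molecules, by 8.6 kcal/mol; both barriers are in electronic energy in the gas phase.

The remaining level changes both the functional and the basis set. The saddle point now comes out with a 20.2 kcal/mol barrier at ωB97M-V/def2-TZVP//B3LYP-D3(BJ)/def2-SVP in the gas phase, in electronic energy, above the separated molecules. For the step as a whole this level has a -33.1 kcal/mol reaction energy at ωB97M-V/def2-TZVP//B3LYP-D3(BJ)/def2-SVP in the gas phase, in electronic energy, between the separate, relaxed molecules of the two sides. One shift is left to note down. Set against B3LYP-D3(BJ)/def2-SVP, ωB97M-V/def2-TZVP//B3LYP-D3(BJ)/def2-SVP raises the barrier, counted from the separated molecules, by 7.5 kcal/mol; both barriers are in electronic energy in the gas phase.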